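The question is how high the barrier of the step `O=[N+]([O-])c1cccc([N:5]=[N+:2]=[N-:4])c1.FC(F)C[C:7]#[CH:1]>>O=[N+]([O-])c1cccc(-[n:5]2[n:2][n:4][c:7](CC(F)F)[cH:1]2)c1` lies, and which number the words "the barrier" stand for.

In the azide, N5 is bonded to the aryl ring, and a nitro group stands on that ring in the meta position. N5 is joined to the central nitrogen N2, which bears the formal positive charge, and N2 is joined to the terminal nitrogen N4, which bears the formal negative charge. In the alkyne, the terminal carbon C1 bears one hydrogen. The inner carbon C7 bears a methylene group, and that group is bonded to a carbon with two fluorines. Two bonds form: N5-C1 and N4-C7. The product has a five-membered ring of three nitrogens and two carbons.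

The step drawn here, read from left to right, is a 1,3-dipolar cycloaddition of an azide to an alkyne.

Three questions stand open. How high is the saddle point? What becomes of that figure in each kind of energy? From which starting point is it counted?

In this answer, energies are given in electronic energy at ωB97M-V/def2-TZVP//B3LYP-D3(BJ)/def2-SVP in the gas phase and a barrier is counted from the separated molecules, unless something else is named. The calculation finds a barrier of 20.0 kcal/mol in electronic energy above the separated molecules at ωB97M-V/def2-TZVP//B3LYP-D3(BJ)/def2-SVP in the gas phase.

Zero-point energy is the next kind on the way. With it the saddle point stands at a barrier of 20.7 kcal/mol in electronic energy with zero-point energy above the separated molecules at ωB97M-V/def2-TZVP//B3LYP-D3(BJ)/def2-SVP in the gas phase. Enthalpy comes with a barrier of 20.4 kcal/mol in enthalpy above the separated molecules at ωB97M-V/def2-TZVP//B3LYP-D3(BJ)/def2-SVP in the gas phase. At B3LYP-D3(BJ)/def2-SVP in the gas phase, enthalpy in place of electronic energy moves the barrier, counted from the separated molecules, by 0.4 kcal/mol: the two values count as about the same.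

The free energy of activation is the Gibbs energy of the saddle point minus that of the starting point. The harmonic treatment yields a barrier of 32.3 kcal/mol in free energy (harmonic, 1 atm) above the separated molecules at ωB97M-V/def2-TZVP//B3LYP-D3(BJ)/def2-SVP in the gas phase. At B3LYP-D3(BJ)/def2-SVP in the gas phase, free energy (harmonic, 1 atm) in place of electronic energy raises the barrier, counted from the separated molecules, by 12.3 kcal/mol. Treating the low modes after Grimme yields a barrier of 34.2 kcal/mol in free energy (low modes after Grimme, 1 atm) above the separated molecules at ωB97M-V/def2-TZVP//B3LYP-D3(BJ)/def2-SVP in the gas phase.

The standard state is the remaining choice. The harmonic treatment then comes to a barrier of 30.4 kcal/mol in free energy (harmonic, 1 M) above the separated molecules at ωB97M-V/def2-TZVP//B3LYP-D3(BJ)/def2-SVP in the gas phase. The low modes after Grimme come to a barrier of 32.3 kcal/mol in free energy (low modes after Grimme, 1 M) above the separated molecules at ωB97M-V/def2-TZVP//B3LYP-D3(BJ)/def2-SVP in the gas phase.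

All of these figures start from the separated molecules. The two partners also form a complex, the minimum at the reactant end of the path, and that minimum is a starting point of its own. Counted from there, the saddle point stands at a barrier of 24.9 kcal/mol in electronic energy above the complex of the two partners at ωB97M-V/def2-TZVP//B3LYP-D3(BJ)/def2-SVP in the gas phase. The same complex as zero gives a barrier of 26.5 kcal/mol in free energy (harmonic, 1 M) above the complex of the two partners at ωB97M-V/def2-TZVP//B3LYP-D3(BJ)/def2-SVP in the gas phase. One further figure compares the two zeros directly. Counted from the complex of the two partners the barrier in electronic energy at B3LYP-D3(BJ)/def2-SVP in the gas phase is 7.1 kcal/mol higher than counted from the separated molecules. The depth of the complex is no sharp number here: in a double-zeta basis close partners borrow each other's basis functions, and that lowers both the complex and the transition state by a few kcal/mol against the separated molecules.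

What remains is where the step leads, to the closed ring. The step has a reaction energy of -65.1 kcal/mol in electronic energy between the minima at the two ends of the path at B3LYP-D3(BJ)/def2-SVP in the gas phase. The path shows a reaction energy of -67.0 kcal/mol in electronic energy between the minima at the two ends of the path at ωB97M-V/def2-TZVP//B3LYP-D3(BJ)/def2-SVP in the gas phase.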